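`C/[CH:9]=[CH:7]/[CH:5]=[CH:2]/Cl.FC[CH:6]=[O:8]`

The diene `C/[CH:9]=[CH:7]/[CH:5]=[CH:2]/Cl` carries chlorine on C2 and a methyl group on C9. Its partner is an aldehyde whose carbonyl atoms are C6 and O8: `FC[CH:6]=[O:8]` in the fluoro member and `CN(C)C(=O)C[CH:6]=[O:8]` in the dimethylcarbamoyl member. The reaction as drawn for the fluoro member is `C/[CH:9]=[CH:7]/[CH:5]=[CH:2]/Cl.FC[CH:6]=[O:8]>>C[C@H:9]1[CH:7]=[CH:5][C@@H:2](Cl)[C@H:6](CF)[O:8]1`. Two bonds form, C2-C6 and C9-O8, while C5-C7 rises to a double bond and C2-C5, C7-C9 and C6-O8 drop to single bonds. The two members differ in one group alone. That group sits on the carbon next to C6, an atom that neither gains nor loses a bond: a fluorine atom in one member, a dimethylcarbamoyl group in the other.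

The forecaster reasoned that the carbonyl would have to act as the acceptor toward this diene. It reasoned that the barrier would depend on how electron-poor the carbonyl would be. Fluorine was expected to drain electron density from C6 through the intervening bond and to make C6 more electrophilic toward C2. The forecaster judged that the nitrogen lone pair would weaken the pull of the dimethylcarbamoyl group. The forecaster expected the fluoro member to have the lower barrier by a definite margin.

In what follows, the level is ωB97M-V/def2-TZVP//B3LYP-D3(BJ)/def2-SVP in the gas phase, the energies are given in electronic energy and a barrier is counted from the separated molecules, unless something else is named. The blind forecast that the fluoro member would have the lower barrier does not hold: the barrier in electronic energy above the separated molecules at ωB97M-V/def2-TZVP//B3LYP-D3(BJ)/def2-SVP in the gas phase for the dimethylcarbamoyl member, 19.0 kcal/mol, is lower than that for the fluoro member, 21.0 kcal/mol. On the size of the gap, the blind forecast of 1.5 kcal/mol for the gap by which the fluoro member would lie below the other, both barriers taken in electronic energy above the separated molecules at ωB97M-V/def2-TZVP//B3LYP-D3(BJ)/def2-SVP in the gas phase, came out 3.5 kcal/mol too large. The barrier in electronic energy above the separated molecules at ωB97M-V/def2-TZVP//B3LYP-D3(BJ)/def2-SVP in the gas phase of the dimethylcarbamoyl member lies 2.0 kcal/mol below that of the fluoro member.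

Now the transition states, where the reacting atoms form a ring of six atoms on the exo path in each member. Bond orders are Wiberg bond orders in the IAO basis, at B3LYP-D3(BJ)/def2-SVP. The optimised structures have lengths of 2.08 Å for C2-C6 and 2.03 Å for C9-O8 at the transition state of the fluoro member, and lengths of 2.04 Å for C2-C6 and 2.04 Å for C9-O8 at the transition state of the dimethylcarbamoyl member. The changed group stands next to C6. The bond to examine there is C2-C6. At that bond, C2-C6 at the transition state of the fluoro member, 2.08 Å, is longer than that bond at the transition state of the dimethylcarbamoyl member, 2.04 Å. The two members are about the same in the C9-O8 distance, the share of its change in bond order that C2-C6 has made and the share of its change in bond order that C9-O8 has made, all at the transition state. Along the path, the transition state is central in both members.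

The fluoro member gives `C[C@H:9]1[CH:7]=[CH:5][C@@H:2](Cl)[C@H:6](CF)[O:8]1` and the dimethylcarbamoyl member gives `C[C@@H:9]1[CH:7]=[CH:5][C@H:2](Cl)[C@@H:6](CC(=O)N(C)C)[O:8]1`, each with a ring of six atoms that holds O8. In each product, chlorine stays on C2 and the methyl group stays on C9. For the whole step, the reaction energy in electronic energy between the separate, relaxed molecules of the two sides at ωB97M-V/def2-TZVP//B3LYP-D3(BJ)/def2-SVP in the gas phase for the fluoro member, -30.7 kcal/mol, and that for the dimethylcarbamoyl member, -29.7 kcal/mol, are about the same. The barrier in electronic energy above the separated molecules at B3LYP-D3(BJ)/def2-SVP in the gas phase for the fluoro member, 14.1 kcal/mol, is higher than that for the dimethylcarbamoyl member, 12.4 kcal/mol.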